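`C[C:5]1([C:8]#[N:4])CC1`

Student: If I meet a barrier for this nitrile-to-isonitrile step, how high is it, and how does the number depend on the level at which it was evaluated?

Tutor: Start with the ring of atoms in which the bonds change. At the saddle point the reacting atoms C5, C8 and N4 form a ring of three atoms. To see where that ring comes from, read the two drawn structures. The reactant is `C[C:5]1([C:8]#[N:4])CC1`. C5 is a carbon of the cyclopropane ring; it carries a methyl group and the cyano group, and it is joined to that group through C8, which is triply bonded to N4. The product is `C[C:5]1([N+:4]#[C-:8])CC1`. The methyl group and the cyclopropane are drawn as they were, and the two-atom unit now hangs on C5 through N4, which bears a formal positive charge, while C8 at the outer end bears a formal negative charge. Two bonds change in this one step: C5-C8 breaks and C5-N4 forms. The triple bond within the two-atom unit is drawn triple on both sides.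

That is all the drawings can tell. The open matters need energies. How high is the climb to the three-membered arrangement? What does each of the other levels give for it on the same geometries? How much energy separates the two minima? By how much does each barrier stand apart from the value at the geometry's own level?

A convention comes before any number: what follows is electronic energy at B3LYP-D3(BJ)/def2-SVP in the gas phase wherever nothing else is named, with each barrier counted from the minimum at the reactant end of the path. The saddle point and both minima were optimised at that level, and every other level is a single point on those structures.

Now the barriers, one functional after another. According to the calculation, with the saddle point and the minima on both sides kept as optimised at B3LYP-D3(BJ)/def2-SVP, the barrier in electronic energy above the minimum at the reactant end of the path in the gas phase comes to 64.5 kcal/mol at B3LYP/def2-SVP, 60.7 kcal/mol at M06-2X/def2-TZVP, 59.6 kcal/mol at ωB97M-V/def2-TZVP and 64.0 kcal/mol at B3LYP-D3(BJ)/def2-SVP.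

Next, the energy between the two ends of the path. At the geometry's own level the calculation gives a reaction energy of 19.6 kcal/mol in electronic energy between the minima at the two ends of the path at B3LYP-D3(BJ)/def2-SVP in the gas phase. Leaving out the dispersion term gives a reaction energy of 19.8 kcal/mol in electronic energy between the minima at the two ends of the path at B3LYP/def2-SVP//B3LYP-D3(BJ)/def2-SVP in the gas phase. The two remaining levels give a reaction energy of 20.1 kcal/mol in electronic energy between the minima at the two ends of the path at M06-2X/def2-TZVP//B3LYP-D3(BJ)/def2-SVP in the gas phase and a reaction energy of 20.2 kcal/mol in electronic energy between the minima at the two ends of the path at ωB97M-V/def2-TZVP//B3LYP-D3(BJ)/def2-SVP in the gas phase.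

Finally the shifts of the barrier against the geometry's own level, in the same order. For the dispersion term, at B3LYP-D3(BJ)/def2-SVP, in electronic energy, the D3(BJ) dispersion term moves the barrier, counted from the minimum at the reactant end of the path, by 0.5 kcal/mol, which counts as about the same. Then, going from B3LYP-D3(BJ)/def2-SVP to M06-2X/def2-TZVP//B3LYP-D3(BJ)/def2-SVP, in electronic energy in the gas phase, lowers the barrier, counted from the minimum at the reactant end of the path, by 3.3 kcal/mol. And for the remaining functional, going from B3LYP-D3(BJ)/def2-SVP to ωB97M-V/def2-TZVP//B3LYP-D3(BJ)/def2-SVP, in electronic energy in the gas phase, lowers the barrier, counted from the minimum at the reactant end of the path, by 4.4 kcal/mol.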